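`C=[C:7]1[O:3][C:8](=O)[C@:6]1(C)c1ccoc1>>C=[C:7]=[O:3].C[C:6](c1ccoc1)=[C:8]=O`

`C=[C:7]1[O:3][C:8](=O)[C@:6]1(C)c1ccccn1>>C=[C:7]=[O:3].C[C:6](c1ccccn1)=[C:8]=O`

As drawn, from left to right, either reaction is a [2+2] cycloreversion of a 4-alkylidene beta-lactone to two ketenes.

The single change between the two structures lies on C6: the 3-furyl member carries a 3-furyl group there, the 2-pyridyl member a 2-pyridyl group. The 3-furyl group is a five-membered ring with one oxygen, bound through a carbon one atom removed from that oxygen; the 2-pyridyl group is a six-membered ring with one nitrogen, bound through the carbon next to that nitrogen. Everything else is common to both molecules. Each reactant contains a four-membered ring of three carbons and one oxygen. Going round it, C7 carries an exocyclic methylene and is bonded to the ring oxygen O3; O3 is bonded to the carbonyl carbon C8; C8 is bonded to C6; and C6, a quaternary centre, closes the ring back to C7 and bears a methyl group as well as the varied group. In both reactions C6-C7 and C8-O3 break, and no bond forms between atoms that were apart. C6-C8 rises to a double bond, and O3-C7 rises to a double bond. C6, the atom bearing the varied group, is itself one end of the breaking C6-C7 bond. The products are two ketenes: C7 and O3 end up in the ketene with the methylene, the same molecule in both reactions; C6 and C8 end up in a second ketene, whose C6 bears the methyl group and the varied group.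

The geometries come from the gas phase for both media; all barriers here are electronic energies from one level, B3LYP-D3(BJ)/def2-SVP; gaps of 1.0 kcal/mol or less are left uncalled; for either member a barrier is the height above the reactant at its lowest located minimum.

The barriers in the gas phase are 46.9 kcal/mol for the 3-furyl member and 48.2 kcal/mol for the 2-pyridyl member; the 3-furyl member's is the lower by 1.3 kcal/mol.

For the 3-furyl member the barrier in a conductor-like polarizable continuum model of toluene is 45.2 kcal/mol, for the 2-pyridyl member it is 46.3 kcal/mol; the 3-furyl member's is the lower by 1.1 kcal/mol.

The change from the gas phase to the conductor-like model of toluene moves the 3-furyl member's barrier by -1.7 kcal/mol and the 2-pyridyl member's by -1.9 kcal/mol; the gap, the 2-pyridyl member's barrier less the 3-furyl member's, goes from +1.3 kcal/mol to +1.1 kcal/mol: a move of 0.2 kcal/mol.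

Taking the counted pairs of the class together, 39 pairs of 40 reactions, the median size of a barrier's move is 2.6 kcal/mol, that of a gap's move 0.6 kcal/mol; 1.0 kcal/mol or less is the move of eight gaps in ten; among the 25 pairs with a called gap in the gas phase the order is the same in the conductor-like model of toluene for 25, the other way round for none and too close to call for none; the count takes in this pair too.

Should a further pair of this class come up, the gap in the gas phase stands for the gap in the conductor-like model of toluene, give or take 1.0 kcal/mol in eight cases of ten; a single barrier is another matter: its median move, 2.6 kcal/mol, is at least twice the gap's, 0.6 kcal/mol; none of these numbers says how accurate the continuum model is.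

This pair's own move of the gap, 0.2 kcal/mol, lies within the 1.0 kcal/mol that covers eight cases of ten; the order of the two holds, with the 3-furyl member the lower in the gas phase as in the conductor-like model of toluene.

How often such an estimate holds was counted on some computed cases of the class; for further cases it may hold less often.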